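I start from the drawing: `C/[C:6](C(=O)C(F)(F)F)=[S+:4]\[O-:7].C[C:1]#[C:5]Br>>C[C@:6]1(C(=O)C(F)(F)F)[S:4][O:7][C:1](C)=[C:5]1Br`. On C6 I see a methyl group and a carbonyl group that bears a trifluoromethyl group, and C6 is double-bonded to S4, which carries O7. S4 bears the formal plus charge, O7 the formal minus charge. In the alkyne, C1 carries a methyl group and C5 carries a bromine atom. Two bonds form: C6-C5 and O7-C1. C6-S4 drops to a single bond. The triple bond between C1 and C5 stands as a double bond in the ring. The product is a ring of five atoms.

The step drawn here, read from left to right, is a 1,3-dipolar cycloaddition of a sulfine (a thiocarbonyl oxide) to an alkyne. This sulfine has two forms, and this step starts from the one with the larger group on carbon across from the oxygen; its barrier and reaction energy count from that form alone.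

How high is the barrier? From which point do I count it? How far does the number move with the level of theory? What does a solvent continuum do to it?

I need a convention before I quote anything. Unless something else is named, barriers are counted from the separated molecules and given in electronic energy, in the gas phase, at ωB97M-V/def2-TZVP//B3LYP-D3(BJ)/def2-SVP. For this saddle point the calculation finds a barrier that comes to 23.1 kcal/mol above the separated molecules, in electronic energy at ωB97M-V/def2-TZVP//B3LYP-D3(BJ)/def2-SVP in the gas phase.

Now I move the zero. The two partners also form a complex, and that minimum is a starting point of its own. From there I get a barrier that comes to 30.4 kcal/mol above the complex of the two partners, in electronic energy at ωB97M-V/def2-TZVP//B3LYP-D3(BJ)/def2-SVP in the gas phase. The saddle point is the same one. How far apart do the two zeros lie at the level of the geometries? Counted from the complex of the two partners the barrier in electronic energy at B3LYP-D3(BJ)/def2-SVP in the gas phase is 9.7 kcal/mol higher than counted from the separated molecules. The depth of the complex is no sharp number here: in a double-zeta basis close partners borrow each other's basis functions, and that lowers both the complex and the transition state by a few kcal/mol against the separated molecules.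

Next I keep the geometries and change the level. Side by side, the barrier in electronic energy above the separated molecules in the gas phase, always with the saddle point and the minima on both sides as optimised at B3LYP-D3(BJ)/def2-SVP, comes to 13.6 kcal/mol at B3LYP-D3(BJ)/def2-SVP, 12.4 kcal/mol at B3LYP-D3(BJ)/6-31G(d), 14.3 kcal/mol at PBE0-D3(BJ)/def2-SVP, 20.6 kcal/mol at ωB97X-D/def2-SVP and 23.1 kcal/mol at ωB97M-V/def2-TZVP. Now I take each level against the one that made the geometries. I begin with the other basis set on the same functional: with B3LYP-D3(BJ)/def2-SVP as the reference, B3LYP-D3(BJ)/6-31G(d)//B3LYP-D3(BJ)/def2-SVP gives a barrier, counted from the separated molecules, that is 1.2 kcal/mol lower, in electronic energy in the gas phase. Then I change the functional on the same basis: with B3LYP-D3(BJ)/def2-SVP as the reference, PBE0-D3(BJ)/def2-SVP//B3LYP-D3(BJ)/def2-SVP moves the barrier, counted from the separated molecules, by no more than 0.7 kcal/mol, in electronic energy in the gas phase: the two values count as about the same. One more functional on that basis: with B3LYP-D3(BJ)/def2-SVP as the reference, ωB97X-D/def2-SVP//B3LYP-D3(BJ)/def2-SVP gives a barrier, counted from the separated molecules, that is 7.0 kcal/mol higher, in electronic energy in the gas phase.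

Last comes the medium. For the first solvent I have two continuum models: the barrier, counted from the separated molecules, rises by 2.9 kcal/mol on the way from the gas phase into a conductor-like polarizable continuum model of acetonitrile, at B3LYP-D3(BJ)/def2-SVP, in electronic energy, and the barrier, counted from the separated molecules, rises by 2.8 kcal/mol on the way from the gas phase into the SMD (solvation model based on density) continuum model of acetonitrile, at B3LYP-D3(BJ)/def2-SVP, in electronic energy. The second solvent gets the same two models: the barrier, counted from the separated molecules, rises by 1.6 kcal/mol on the way from the gas phase into a conductor-like polarizable continuum model of toluene, at B3LYP-D3(BJ)/def2-SVP, in electronic energy, and the barrier, counted from the separated molecules, rises by 1.8 kcal/mol on the way from the gas phase into the SMD (solvation model based on density) continuum model of toluene, at B3LYP-D3(BJ)/def2-SVP, in electronic energy.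

Where does the step lead? The path shows a reaction energy of -54.9 kcal/mol between the minima at the two ends of the path, in electronic energy at B3LYP-D3(BJ)/def2-SVP in the gas phase. It also shows a reaction energy of -49.1 kcal/mol between the minima at the two ends of the path, in electronic energy at ωB97M-V/def2-TZVP//B3LYP-D3(BJ)/def2-SVP in the gas phase.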